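In `[H]/[O+:6]=[C-:4]/[O:5][C:3]#N` the carbon C4 is drawn with a formal negative charge and has two oxygen neighbours. O6 bears a hydrogen and a formal positive charge. O5 links C4 to C3, the carbon of a cyano group. In the product `N#[C:3][C:4](=[O:5])[OH:6]` the cyano carbon sits directly on C4, O5 is drawn as a carbonyl oxygen and O6 as a hydroxyl oxygen.

Which bonds have to change? C4-C3 forms and C3-O5 breaks. The cyano group moves from O5 to the neighbouring C4, so C3, C4 and O5 make up a three-membered ring at the transition state, and O6 stays outside it.

How is the migrating carbon held on the way across? The reactant minimum has C3-O5 measuring 1.30 Å at the reactant end of the path. The optimised saddle point shows lengths of 1.61 Å for C4-C3 and 1.47 Å for C3-O5 at the transition state, and the new bond ends as C4-C3 measuring 1.48 Å at the product end of the path.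

How far has each of the two bonds come? For what comes next, bond orders are Wiberg bond orders in the IAO basis and charges are IAO charges. In these terms C4-C3 has covered 66% of the way to its product bond order at the transition state, while C3-O5 has covered 39% of the way to its product bond order. For the pair, the two forming and breaking bonds have made 53% of their change in bond order on average, and the saddle point is central.

Do the two changes happen in sequence or in separate stages? In the calculation along the path C4-C3 changes before C3-O5, and the path runs in one stage.

What happens to the two carbon-oxygen bonds at C4 meanwhile? The computed structure has a bond order of 1.34 for C4-O5 at the transition state and a bond order of 1.29 for C4-O6.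

Where does the charge go as C4 takes up the cyano carbon? The path begins from C4 with a charge of 0.12 e at the reactant end of the path and reaches C4 with a charge of 0.31 e at the transition state. For the migrating carbon the corresponding pair is C3 with a charge of 0.32 e at the reactant end of the path and C3 with a charge of 0.23 e at the transition state.

How high is the climb to this ring? On the energies, unless something else is named, an energy here is an electronic energy at B3LYP-D3(BJ)/def2-SVP in the gas phase, and a barrier is counted from the minimum at the reactant end of the path. The calculation finds that with the saddle point and the minima on both sides kept as optimised at B3LYP-D3(BJ)/def2-SVP, the barrier in electronic energy above the minimum at the reactant end of the path in the gas phase comes to 32.4 kcal/mol at B3LYP-D3(BJ)/def2-SVP, 35.7 kcal/mol at M06-2X/def2-TZVP and 35.6 kcal/mol at ωB97M-V/def2-TZVP.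

Where does the step end? The product side lies at a -58.5 kcal/mol reaction energy in electronic energy between the minima at the two ends of the path at B3LYP-D3(BJ)/def2-SVP in the gas phase.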